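I start from what the forecaster could see: the drawn structures, the list of bonds that change, the method and the medium. It could not see a single calculated number. I put myself in the same seat and look at the reactant, `C#CCC[NH:5][CH:4]=O`.

What do I have? A formyl group on nitrogen. N5 carries H5. C4 carries H4 and the carbonyl oxygen. A saturated chain that ends in a terminal alkyne hangs on N5. The products are `[H][H]` and `C#CCC[N:5]=[C:4]=O`. I go through the bonds one at a time. C4-H4 breaks. N5-H5 breaks. H4-H5 forms. C4-N5 rises to a double bond. The four reacting atoms close a ring of four atoms at the saddle point. That is all the drawing tells me.

Now the forecaster's line of thought. The forecaster reasoned that a four-center loss of dihydrogen would be paid for dearly. It reasoned that the two hydrogens would have to leave with opposite polarity, and that the orbitals building the new bond would be poorly aligned. It thought the chain with the alkyne should change little, being remote from the reacting atoms. The nitrogen lone pair was thought to help somewhat with the new pi bond, but the forecaster judged the four-center constraint the dominant cost. From this it expected a very large barrier. The forecaster also assumed that the step would cost energy overall, and it inferred from this that the transition state would be late. Both old bonds to hydrogen should then be strongly stretched there, C4-H4 to a greater length than N5-H5.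

I turn to the calculation, geometry before energy. I take the carbon side. In the optimised reactant I find a C4-H4 distance of 1.12 Å at the reactant end of the path, and further on a C4-H4 distance of 1.51 Å at the transition state. On this length, the forecast of 1.50 Å for C4-H4 is 0.01 Å shorter than the calculated value and counts as a hit.

Next the nitrogen side. The starting structure has an N5-H5 distance of 1.01 Å at the reactant end of the path, and the saddle point has an N5-H5 distance of 1.39 Å at the transition state. The forecast of 1.35 Å for N5-H5 is 0.04 Å shorter than the calculated value and counts as a hit.

The new bond remains. The saddle point shows an H4-H5 distance of 1.00 Å, against an H4-H5 distance of 0.76 Å at the product end of the path. The vibration that carries the system across is a single imaginary frequency of 1930i cm-1.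

Now the height. One convention before I name it: unless something else is named, an energy here is an electronic energy at B3LYP-D3(BJ)/def2-SVP in the gas phase, and a barrier is counted from the minimum at the reactant end of the path. The climb comes out as a barrier of 83.4 kcal/mol in electronic energy above the minimum at the reactant end of the path at B3LYP-D3(BJ)/def2-SVP in the gas phase. For the height, then: the blind forecast of 78.0 kcal/mol for the barrier in electronic energy above the minimum at the reactant end of the path at B3LYP-D3(BJ)/def2-SVP in the gas phase lies 5.4 kcal/mol under the calculated value.

How far have the bonds come at the top? I need a yardstick: bond orders are Wiberg bond orders in the IAO basis and charges are IAO charges. Bond by bond, C4-H4 has made 60% of its change in bond order at the transition state, and N5-H5 has made 63% of its change in bond order. For the new bond, H4-H5 has made 36% of its change in bond order. Over all of them, the three forming and breaking bonds have made 53% of their change in bond order on average. As to where the saddle point sits on the path, the blind forecast that the transition state would be late does not hold: this is a central transition state.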